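Start with what you can read off the drawing: `c1ccc([CH:3]=[N+:1]=[N-:8])cc1.COC(=O)OC[C:2]#[CH:7]>>COC(=O)OC[C:2]1=[CH:7][C@@H:3](c2ccccc2)[N:1]=[N:8]1`. What sits on the reacting atoms? C3 carries the phenyl group and one hydrogen, and it is bonded to N1, which is bonded to the terminal N8. On the other partner, C7 is the terminal alkyne carbon with its hydrogen, while C2 carries a methylene group that leads through oxygen to the methyl carbonate. The step drawn here, read from left to right, is a 1,3-dipolar cycloaddition of a diazo compound to an alkyne. Two new bonds close a five-membered ring, C3-C7 and N8-C2. In the product, C3 is the saturated ring carbon with the phenyl group, and the carbonate side chain stands on C2 next to N8.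

What can you foresee from this alone? The forecaster judged the alkyne a poor partner for the dipole. It reasoned that the carbonate pulls only weakly through the saturated spacer and offers no conjugation. The forecaster expected the phenyl group on C3 to help by raising the highest occupied orbital of the dipole. It concluded that the barrier should lie somewhat below that of a simple alkyl alkyne. The forecaster also expected the step to run downhill, since two pi bonds would be traded for two sigma bonds and the dipole would lose its charge separation.

How high is the climb? The setting, unless another is named: electronic energy, ωB97M-V/def2-TZVP//B3LYP-D3(BJ)/def2-SVP, the gas phase, with a barrier measured from the separated molecules. The calculation finds a barrier that comes to 13.4 kcal/mol in electronic energy above the separated molecules at ωB97M-V/def2-TZVP//B3LYP-D3(BJ)/def2-SVP in the gas phase. The blind forecast of 17.0 kcal/mol for the barrier in electronic energy above the separated molecules at ωB97M-V/def2-TZVP//B3LYP-D3(BJ)/def2-SVP in the gas phase proved 3.6 kcal/mol too high.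

Now walk up the ladder of energies. Next comes a barrier that comes to 14.2 kcal/mol in electronic energy with zero-point energy above the separated molecules at ωB97M-V/def2-TZVP//B3LYP-D3(BJ)/def2-SVP in the gas phase. Enthalpy brings a barrier that comes to 13.9 kcal/mol in enthalpy above the separated molecules at ωB97M-V/def2-TZVP//B3LYP-D3(BJ)/def2-SVP in the gas phase. And the free energy? There you meet a barrier that comes to 26.2 kcal/mol in free energy (harmonic, 1 atm) above the separated molecules at ωB97M-V/def2-TZVP//B3LYP-D3(BJ)/def2-SVP in the gas phase. A different treatment of the low modes leaves you with a barrier that comes to 27.8 kcal/mol in free energy (low modes after Grimme, 1 atm) above the separated molecules at ωB97M-V/def2-TZVP//B3LYP-D3(BJ)/def2-SVP in the gas phase.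

One choice remains. The standard state of a free energy for dissolved molecules is the fixed reference concentration at which each species is counted, a molar scale in place of a gas pressure. Switching to it brings a barrier that comes to 24.4 kcal/mol in free energy (harmonic, 1 M) above the separated molecules at ωB97M-V/def2-TZVP//B3LYP-D3(BJ)/def2-SVP in the gas phase. With the other treatment of the low modes, you find a barrier that comes to 25.9 kcal/mol in free energy (low modes after Grimme, 1 M) above the separated molecules at ωB97M-V/def2-TZVP//B3LYP-D3(BJ)/def2-SVP in the gas phase.

Where does the step lead? The path ends with a reaction energy of -49.9 kcal/mol in electronic energy between the minima at the two ends of the path at ωB97M-V/def2-TZVP//B3LYP-D3(BJ)/def2-SVP in the gas phase. The same path shows a reaction energy of -44.2 kcal/mol in electronic energy between the minima at the two ends of the path at B3LYP-D3(BJ)/def2-SVP in the gas phase. The relaxed molecules show a reaction energy of -55.8 kcal/mol in electronic energy between the separate, relaxed molecules of the two sides at ωB97M-V/def2-TZVP//B3LYP-D3(BJ)/def2-SVP in the gas phase. The blind forecast of -46.0 kcal/mol for the reaction energy in electronic energy between the separate, relaxed molecules of the two sides at ωB97M-V/def2-TZVP//B3LYP-D3(BJ)/def2-SVP in the gas phase proved 9.8 kcal/mol too high.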